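Two bonds have to be made in `C=CC[N:1]=[N+:8]=[N-:5].C[C:9]([N+](=O)[O-])=[CH2:7]>>C=CC[N:1]1[N:8]=[N:5][C@:9](C)([N+](=O)[O-])[CH2:7]1`: N1-C7 forms and N5-C9 forms, and the drawing has none that breaks outright. The carbon-carbon double bond of the alkene is also affected, as C7-C9 drops to a single bond, and N1-N8 likewise drops from a double to a single bond. As drawn, from left to right, this step is a 1,3-dipolar cycloaddition of an azide to an alkene. The azide, `C=CC[N:1]=[N+:8]=[N-:5]`, is allyl azide: a chain of three nitrogen atoms attached to the methylene carbon of an allyl group. N1 is the nitrogen bonded to that methylene carbon, N8 is the central nitrogen with a formal positive charge, and N5 is the terminal nitrogen with a formal negative charge. The alkene, `[CH2:7]=[C:9](C)[N+](=O)[O-]`, has two distinct ends. C9 bears a nitro group and a methyl group, while C7 is a methylene end with two hydrogens and no other substituent. The labels fix the pairing of the ends. The new bond N1-C7 joins the nitrogen that carries the allyl group to the methylene end, and the new bond N5-C9 joins the terminal nitrogen to the carbon that carries the nitro and methyl groups. All atoms of both molecules appear in the product, `C=CC[N:1]1[CH2:7][C@@:9](C)([N+](=O)[O-])[N:5]=[N:8]1`, which contains a five-membered ring of three nitrogen atoms and two carbon atoms. Going round this ring from N1, the atoms are N8, N5, C9 and C7, and C7 is bonded back to N1. The drawing has a double bond between N8 and N5 on both sides of the arrow. The formal charges of the azide chain are absent from the product, and the nitro group keeps its own pair of formal charges. Each ring atom that takes part in a new bond can now be read off with its groups. N1 retains the allyl group, whose carbon-carbon double bond is separated from N1 by one methylene carbon and is drawn the same on both sides. C7 is a ring methylene carbon. C9 carries four different substituents, namely N5, C7, the methyl group and the nitro group, and the product is drawn with one configuration at this stereocentre.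
A bond's progress is the share made of its change in Wiberg bond order from end to end of the path; the energies, electronic, in the gas phase, at B3LYP-D3(BJ)/def2-SVP, count from the complex of the two partners. 15.0 kcal/mol is the barrier, -23.0 kcal/mol the reaction energy. The saddle point has N1-C7 at 2.04 Å (bond order 0.39) and N5-C9 at 2.27 Å (bond order 0.28). 34%: so far, on the mean, the two forming bonds have come at the saddle point; over 434 steps of the class, computed alike, the median is 35%, and the middle eight tenths run from 26% to 39%: this step lies inside that span. Halved at the median of their reaction energies, -21.0 kcal/mol, these steps show a median of 34% at the saddle points of the more downhill half and of 37% in the other half: in this class the bonds have come less far at the saddle points of the more downhill steps; this step is of the more downhill half. Beside two other classes computed alike, from the most downhill on, each with its median reaction energy and the median of how far the bonds have come at its saddle points: a Curtius rearrangement, 165 steps: -47.7 kcal/mol, 35%; this step's class, 434 steps: -21.0 kcal/mol, 35%; an electrocyclic ring opening of a cyclobutenone to a vinylketene, 632 steps: -1.5 kcal/mol, 59%. At the more reliable ωB97M-V/def2-TZVP the median reaction energy for the Curtius rearrangement would be about -56 kcal/mol in place of -47.7 kcal/mol.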